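Let us begin with what is drawn on the board. In `Clc1ccccc1[N:8]=[N+:9]=[N-:5]` the chlorophenyl ring hangs on N8, with its chlorine on the ring carbon next to the one that bears N8. N9 stands in the middle of the chain of three nitrogens and carries the formal positive charge, and N5 at the other end carries the formal negative charge and has no substituent. In `C[C:1](C)=[CH2:6]` the two methyl groups both sit on C1, while C6 is a methylene end. So each partner offers one substituted end and one unsubstituted end, and we have two ways to lay them together.

Either way the product holds a ring of five atoms: C1, C6 and the three nitrogens. Two bonds form on each path. Along `Clc1ccccc1[N:8]=[N+:9]=[N-:5].C[C:1](C)=[CH2:6]>>C[C:1]1(C)[N:8](c2ccccc2Cl)[N:9]=[N:5][CH2:6]1`, the path of substituted carbon at substituted nitrogen, the new bonds are N8-C1 and N5-C6. Along `Clc1ccccc1[N:8]=[N+:9]=[N-:5].C[C:1](C)=[CH2:6]>>C[C:1]1(C)[N:5]=[N:9][N:8](c2ccccc2Cl)[CH2:6]1`, the path of substituted carbon at terminal nitrogen, the new bonds are N8-C6 and N5-C1. On both paths C1-C6 drops to a single bond, and N8-N9 drops to a single bond as well.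

What would a forecaster say from the structures alone? The forecaster reasoned that the alkene would be the electron-rich partner with its highest occupied orbital polarized toward C6. It reasoned that the azide would be the electron-poorer partner with its accepting orbital largest on N5. The forecaster expected that C6 would pair with N5 and C1 with N8. The forecaster argued that the rival pairing would fight the polarization of both partners. The forecaster expected that the substituted carbon at substituted nitrogen path would have the lower barrier. It guessed a definite size for that gap as well.

What follows is electronic energy at ωB97M-V/def2-TZVP on geometries from B3LYP-D3(BJ)/def2-SVP in the gas phase wherever nothing else is named, with each barrier counted from the separated molecules. Concerning the order of the two paths, the blind forecast that the substituted carbon at substituted nitrogen path would have the lower barrier holds: the barrier in electronic energy above the separated molecules at ωB97M-V/def2-TZVP//B3LYP-D3(BJ)/def2-SVP in the gas phase on the substituted carbon at substituted nitrogen path, 17.4 kcal/mol, is lower than that on the substituted carbon at terminal nitrogen path, 19.2 kcal/mol. The blind forecast of 3.0 kcal/mol for the gap by which the substituted carbon at substituted nitrogen path would lie below the other, both barriers taken in electronic energy above the separated molecules at ωB97M-V/def2-TZVP//B3LYP-D3(BJ)/def2-SVP in the gas phase, came out 1.2 kcal/mol too large, which counts as a hit.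

Now we walk each path to its transition state, where the reacting atoms form a ring of five atoms. Bond orders are Wiberg bond orders in the IAO basis and charges are IAO charges, at B3LYP-D3(BJ)/def2-SVP. Looking at the new bonds in the calculation, N8-C1 has covered 29% of the way to its product bond order at the transition state of the substituted carbon at substituted nitrogen path, and N5-C6 has covered 40% of the way to its product bond order. Across the fork, N8-C6 has covered 33% of the way to its product bond order at the transition state of the substituted carbon at terminal nitrogen path, and N5-C1 has covered 37% of the way to its product bond order. Placing both saddle points along their paths, the transition state is early in both paths.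

We turn back to the energies of these two saddle points. Side by side, the barrier in electronic energy above the separated molecules at ωB97M-V/def2-TZVP//B3LYP-D3(BJ)/def2-SVP in the gas phase of the substituted carbon at terminal nitrogen path lies 1.8 kcal/mol above that of the substituted carbon at substituted nitrogen path. The substituted carbon at substituted nitrogen path is favoured over the substituted carbon at terminal nitrogen path, of the paths computed.

What sets the two saddle points apart? We look at the charges, atom by atom. On the alkene carbons, the one saddle point has a charge of 0.08 e on C1 at the transition state of the substituted carbon at substituted nitrogen path beside a charge of -0.30 e on C6. The other saddle point has a charge of 0.04 e on C1 at the transition state of the substituted carbon at terminal nitrogen path beside a charge of -0.26 e on C6. At the nitrogen bearing the ring, the charge on N8 at the transition state of the substituted carbon at substituted nitrogen path, -0.22 e, is more negative than that at the transition state of the substituted carbon at terminal nitrogen path, -0.19 e. At the unsubstituted end of the azide, the charge on N5 at the transition state of the substituted carbon at substituted nitrogen path, -0.14 e, and that at the transition state of the substituted carbon at terminal nitrogen path, -0.16 e, are about the same.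

Now we go on to the two ring products, `CC1(C)CN=NN1c1ccccc1Cl` and `CC1(C)CN(c2ccccc2Cl)N=N1`. For this pair, the reaction energy in electronic energy between the separate, relaxed molecules of the two sides at ωB97M-V/def2-TZVP//B3LYP-D3(BJ)/def2-SVP in the gas phase on the substituted carbon at terminal nitrogen path, -33.6 kcal/mol, is lower than that on the substituted carbon at substituted nitrogen path, -30.5 kcal/mol. We finish with the method that supplied the geometries, where the barrier in electronic energy above the separated molecules at B3LYP-D3(BJ)/def2-SVP in the gas phase on the substituted carbon at substituted nitrogen path, 11.6 kcal/mol, is lower than that on the substituted carbon at terminal nitrogen path, 13.9 kcal/mol.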